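What has to happen to the bonds in `[H]/N=[C:5](/[N:9]=[CH:8]/N)[C:7](C)=N>>[H]/N=[C-:5]/[N:9]=[C:8]=[NH2+].[H]/N=[CH:7]/C`?

Two bonds have to break, C5-C7 and C8-H8, and one has to form, C7-H8. Steps of two public data sets, computed anew, with the same pattern of forming, breaking and order-changing bonds between the same elements make up its class.

Now let us go through the reactant patiently. It is one uncharged open-chain molecule with four carbons and four nitrogens. C5 and C7 are neighbours, and each of them carries a double bond to a nitrogen that bears one hydrogen. C7 also bears a methyl group. C5 has N9 as its third partner, and N9 links it to C8. C8 bears an amino group and the hydrogen H8. Along the drawn chain, then, C8 and C7 are joined through N9 and C5.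

At the saddle point, C5, N9, C8, H8 and C7 form a ring of five atoms. In this one step H8 passes from C8 to C7 and C5-C7 breaks, so one molecule becomes two.

The two-carbon product is `[H]/N=[CH:7]/C`, an imine in which C7 bears the former H8 where C5 stood, with its methyl group and its nitrogen kept. The other product is `[H]/N=[C-:5]/[N:9]=[C:8]=[NH2+]`, and N9 still links C5 to C8 in it. C5 now bears a formal negative charge, with its imine nitrogen and N9 as its two partners. The former amino nitrogen is now drawn with a double bond to C8 and a formal positive charge.

Geometries from B3LYP-D3(BJ)/def2-SVP; on them electronic energies in the gas phase, barriers from the minimum at the reactant end of the path. At M06-2X/def2-TZVP this step's barrier is 72.3 kcal/mol, at ωB97M-V/def2-TZVP 72.9 kcal/mol: a move by +0.6 kcal/mol. For that change the class's median is +0.4 kcal/mol over 79 steps computed alike; eight of ten lie between -0.1 kcal/mol and +0.8 kcal/mol; this step lies inside that span. The class's median move, +0.4 kcal/mol, is small: what counts on a next step of this class computed alike is the allowance: the barrier at M06-2X/def2-TZVP with the median added came within 0.5 kcal/mol of the barrier at ωB97M-V/def2-TZVP in eight of ten or more of these steps. On this step itself 72.3 kcal/mol with the median added gives 72.7 kcal/mol, 0.2 kcal/mol from the 72.9 kcal/mol at ωB97M-V/def2-TZVP: within that allowance; without the median added the miss is 0.6 kcal/mol; this step is itself among the 79 steps counted.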